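How far along its path does the saddle point of the step `CC(C)[C@@H]1[C@@H]([N+](=O)[O-])[C@H:6]2[N:4]=[N:9][C@:2]1(C)[N:8]=[N:1]2>>CC(C)[C@@H]1[C@@H]([N+](=O)[O-])[CH:6]=[N:4][N:9]=[C:2]1C.[N:1]#[N:8]` lie, and where does that place the step among steps of its class?

C2 carries a methyl group and no hydrogen, while C6 carries one hydrogen. Next to C2 stands a ring carbon with an isopropyl group, and next to C6 stands a ring carbon with a nitro group. These two substituted carbons are bonded to each other. The nitro group bears its formal charges, plus on nitrogen and minus on one oxygen, and the drawing keeps them unchanged from one side to the other.

C2 and C6 are the bridgeheads of the reactant `CC(C)[C@@H]1[C@@H]([N+](=O)[O-])[C@H:6]2[N:4]=[N:9][C@:2]1(C)[N:8]=[N:1]2`. Three bridges of two atoms each join them: N4 and N9, doubly bonded to each other; N8 and N1, also doubly bonded to each other; and the two substituted carbons. Besides its methyl group, C2 holds N9, N8 and the carbon with the isopropyl group. Besides its hydrogen, C6 holds N4, N1 and the carbon with the nitro group. Each ring of the bicycle has six atoms.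

The step drawn here, read from left to right, is a retro-Diels-Alder loss of dinitrogen from the bicyclic adduct of an azine and an alkene.

Two bonds break in the drawing: C2-N8 and N1-C6. The unit of N8 and N1 leaves as `[N:1]#[N:8]`. N8-N1 rises to a triple bond. What remains is `C[C:2]1=[N:9][N:4]=[CH:6][C@H]([N+](=O)[O-])[C@H]1C(C)C`, a ring of six atoms. It runs through C2, N9, N4, C6 and the two substituted carbons. In this ring C2-N9 rises to a double bond, C6-N4 rises to a double bond, and N4-N9 drops to a single bond. C2 ends as a doubly bonded carbon that still holds its methyl group, and C6 ends as a doubly bonded carbon that still holds its hydrogen. The isopropyl group and the nitro group stay on the carbons that bear them in the reactant. The drawing shows no bond forming between atoms that were unconnected in the reactant. How far have C2-N8 and N1-C6 come at the saddle point, and how does this step stand beside the others of its class?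

How far a bond has come means the share that it has made of its change in Wiberg bond order between the path's two ends; energies are electronic, at B3LYP-D3(BJ)/def2-SVP, in the gas phase, counted from the minimum at the reactant end of the path. 9.9 kcal/mol is the barrier, -34.2 kcal/mol the reaction energy. At the saddle point C2-N8 measures 1.82 Å (bond order 0.56) and N1-C6 measures 1.81 Å (bond order 0.57). 42%: so far, on the mean, the two breaking bonds have come at the saddle point; over 376 steps of the class, computed alike, the median is 39%, and the middle eight tenths run from 36% to 42%: this step lies at the upper edge of that span, within a point of its end. Up to a reaction energy of -35.3 kcal/mol, their median, these steps make up the more downhill half, with saddle points at a median of 38%; the other half at 39%: within a point of each other: in this class the two halves do not part; this step is of the less downhill half. Three classes computed alike, in the order of their median reaction energies, each with that median and with the median of how far the bonds have come at its saddle points: this step's own class, 376 steps: -35.3 kcal/mol, 39%; 37 steps of the kind a [2+2] cycloaddition of two ketenes to a cyclobutane-1,3-dione: -27.5 kcal/mol, 39%; 47 steps of the kind an addition of a carboxylic acid to a carbodiimide over a ring of six, giving the O-acylisourea: -5.9 kcal/mol, 48%. Within 3 points of the median of this step's class: there lie eight of ten or more of its steps, and so much a next step of the class has to allow for.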